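`CC(=O)C1CC[C:4](=[O+:5][O-:7])[CH2:8]C1`

The ring carbon C4 carries a double bond to O5, and O5 is bonded to the end oxygen O7. O5 bears the positive formal charge and O7 the negative one. Next to C4 stands the ring methylene C8, which holds H8. The ring has six members, and an acetyl group sits on the ring carbon three bonds from C4 in either direction.

The step as drawn is `CC(=O)C1CC[C:4](=[O+:5][O-:7])[CH2:8]C1>>CC(=O)[C@@H]1CC[C:4]([O:5][OH:7])=[CH:8]C1`.

The step drawn here, read from left to right, is a 1,4-shift of a hydrogen from the syn alkyl group of a carbonyl oxide to its end oxygen.

In this step H8-O7 forms and H8-C8 breaks. C8-C4 rises to a double bond, and C4-O5 drops to a single bond.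

How high is the barrier for this shift? Unless something else is named, an energy here is an electronic energy at ωB97M-V/def2-TZVP on geometries from B3LYP-D3(BJ)/def2-SVP in the gas phase and a barrier is counted from the reactant at its lowest located minimum. For the saddle point, the calculation finds a barrier of 14.9 kcal/mol at ωB97M-V/def2-TZVP//B3LYP-D3(BJ)/def2-SVP in the gas phase, in electronic energy, above the reactant at its lowest located minimum.

What number stands there once the energy is of another kind? Adding the vibrational zero-point term brings a barrier of 12.1 kcal/mol at ωB97M-V/def2-TZVP//B3LYP-D3(BJ)/def2-SVP in the gas phase, in electronic energy with zero-point energy, above the reactant at its lowest located minimum. Enthalpy brings a barrier of 11.9 kcal/mol at ωB97M-V/def2-TZVP//B3LYP-D3(BJ)/def2-SVP in the gas phase, in enthalpy, above the reactant at its lowest located minimum.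

The free energy of activation is the free-energy gap between the saddle point and the reactant, the quantity that enters a rate expression. Here the calculation arrives at a barrier of 12.1 kcal/mol at ωB97M-V/def2-TZVP//B3LYP-D3(BJ)/def2-SVP in the gas phase, in free energy (harmonic, 1 atm), above the reactant at its lowest located minimum. A separate treatment of the low modes gives a barrier of 12.1 kcal/mol at ωB97M-V/def2-TZVP//B3LYP-D3(BJ)/def2-SVP in the gas phase, in free energy (low modes after Grimme, 1 atm), above the reactant at its lowest located minimum. The other standard state brings a barrier of 12.1 kcal/mol at ωB97M-V/def2-TZVP//B3LYP-D3(BJ)/def2-SVP in the gas phase, in free energy (harmonic, 1 M), above the reactant at its lowest located minimum. With both changes in place, the saddle point stands at a barrier of 12.1 kcal/mol at ωB97M-V/def2-TZVP//B3LYP-D3(BJ)/def2-SVP in the gas phase, in free energy (low modes after Grimme, 1 M), above the reactant at its lowest located minimum.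

What happens when the structures stay fixed and the method of computing their energies changes? On the geometries optimised at B3LYP-D3(BJ)/def2-SVP, the saddle point's and those of the minima on both sides, the barrier in electronic energy above the reactant at its lowest located minimum in the gas phase comes to 15.7 kcal/mol at B3LYP-D3(BJ)/def2-SVP, 16.8 kcal/mol at B3LYP/6-31G(d), 16.2 kcal/mol at M06-2X/def2-TZVP, 17.6 kcal/mol at ωB97X-D/6-311+G(d,p) and 14.9 kcal/mol at ωB97M-V/def2-TZVP.

How does each of these compare with the level that supplied the geometries? For the first of them, going from B3LYP-D3(BJ)/def2-SVP to B3LYP/6-31G(d)//B3LYP-D3(BJ)/def2-SVP, in electronic energy in the gas phase, raises the barrier, counted from the reactant at its lowest located minimum, by 1.1 kcal/mol. For the second, going from B3LYP-D3(BJ)/def2-SVP to M06-2X/def2-TZVP//B3LYP-D3(BJ)/def2-SVP, in electronic energy in the gas phase, moves the barrier, counted from the reactant at its lowest located minimum, by 0.5 kcal/mol: the two values count as about the same. For the third, going from B3LYP-D3(BJ)/def2-SVP to ωB97X-D/6-311+G(d,p)//B3LYP-D3(BJ)/def2-SVP, in electronic energy in the gas phase, raises the barrier, counted from the reactant at its lowest located minimum, by 1.9 kcal/mol.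

Where does the step lead? Its product has O5 and O7 in a chain on C4, with the former H8 on O7.

The step has a reaction energy of -19.1 kcal/mol at B3LYP-D3(BJ)/def2-SVP in the gas phase, in electronic energy, between the minima at the two ends of the path.

The step shows a reaction energy of -21.4 kcal/mol at ωB97M-V/def2-TZVP//B3LYP-D3(BJ)/def2-SVP in the gas phase, in electronic energy, between the minima at the two ends of the path.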